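Student: Which bonds change in `CC(C)[C:4](/[CH:8]=[N:1]/C)=[N+:7]=[N-:2]>>CC(C)[c:4]1[cH:8][n:1](C)[n:2][n:7]1`, and how high is the barrier of that step?

Tutor: The bond to be made is N1-N2, and what has to give way is the N1-C8 double bond, which drops to a single bond. As drawn, from left to right, this step is a ring closure of an alpha-diazoimine to a 1,2,3-triazole. The reactant `C/[N:1]=[CH:8]/[C:4](=[N+:7]=[N-:2])C(C)C` is an open chain. C4 carries the isopropyl group and the diazo unit, whose inner nitrogen N7 has the formal positive charge and whose end nitrogen N2 has the formal negative charge. C4 is also joined to C8, a carbon with one hydrogen, and C8 is joined to the imine nitrogen N1, which bears a methyl group. In the same step C8-C4 rises to a double bond and C4-N7 drops to a single bond. The product `CC(C)[c:4]1[cH:8][n:1](C)[n:2][n:7]1` carries no formal charge and has a new five-membered ring of C4, C8, N1, N2 and N7, with N1 now bonded to C8, N2 and the methyl group. Barriers from the reactant at its lowest located minimum, in electronic energy, in the gas phase, on geometries optimised at B3LYP-D3(BJ)/def2-SVP. The barrier of this step: 10.3 kcal/mol at B3LYP-D3(BJ)/def2-SVP; 10.9 kcal/mol at B3LYP-D3(BJ)/def2-TZVP; the move, +0.6 kcal/mol. Its class, 80 steps computed alike, has a median of +1.0 kcal/mol for that change, with eight of ten from +0.5 kcal/mol to +1.3 kcal/mol: this step lies inside that span. The barrier at B3LYP-D3(BJ)/def2-TZVP of a next step computed alike is estimated by its barrier at B3LYP-D3(BJ)/def2-SVP with the class's median added, give or take 0.5 kcal/mol: of the steps counted, eight of ten or more bear that out. Left as it stands, this step's 10.3 kcal/mol at B3LYP-D3(BJ)/def2-SVP lies 0.6 kcal/mol from its barrier at B3LYP-D3(BJ)/def2-TZVP; the class's median added gives a sum of 11.3 kcal/mol, 0.4 kcal/mol away: within the allowance. This step is itself among the 80 steps counted.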